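`C/[N+:6]([CH2-:5])=[CH:2]/C.Cl[C:4]#[CH:7]`

Straight off the drawing: a methyl group on N6, a methyl group and one hydrogen on C2, two hydrogens on C5, chlorine on C4 and one hydrogen on C7, in `C/[N+:6]([CH2-:5])=[CH:2]/C.Cl[C:4]#[CH:7]>>C[N:6]1[CH2:5][C:4](Cl)=[CH:7][C@H:2]1C`. The step drawn here, read from left to right, is a 1,3-dipolar cycloaddition of an azomethine ylide to an alkyne. Left side first. The ylide `[CH2-:5]/[N+:6](C)=[CH:2]\C` has a formal plus charge on N6, which is double-bonded to C2 and single-bonded to C5, and a formal minus charge on C5. The alkyne `[CH:7]#[C:4]Cl` is a terminal one, with C4 and C7 joined by a triple bond. Right side: `C[C@@H:2]1[CH:7]=[C:4](Cl)[CH2:5][N:6]1C` is one neutral molecule, a five-membered ring of N6, C5, C4, C7 and C2. New on this side are two bonds, C2-C7 and C5-C4. None of the drawn bonds is gone outright. C2-N6 drops to a single bond and C7-C4 drops to a double bond. The formal charges are gone from N6 and C5, and C2 is a stereocentre, drawn with one definite configuration. Only the level of the energy changes: the geometries are those of B3LYP-D3(BJ)/def2-SVP; reaction energies are differences between the separate, relaxed molecules of the two sides; the energies are electronic, in the gas phase. For this step the calculation gives a reaction energy of -85.5 kcal/mol at B3LYP/def2-SVP and of -91.4 kcal/mol at B3LYP-D3(BJ)/def2-SVP; the shift is -5.9 kcal/mol. Within the class, over 482 counted steps, the median shift is -7.4 kcal/mol, with eight of ten between -9.2 kcal/mol and -6.0 kcal/mol; among those counted, this step lies over that span. With a further step of this class in hand, take 7.4 kcal/mol off its reaction energy at B3LYP/def2-SVP to estimate the one at B3LYP-D3(BJ)/def2-SVP, allowing 1.8 kcal/mol, as far as that span reaches from the median; the margin tells how well the one level can stand in for the other in this class, not how accurate either is. For this step the rule yields -85.5 kcal/mol less 7.4 kcal/mol, that is -92.9 kcal/mol; the calculation at B3LYP-D3(BJ)/def2-SVP has -91.4 kcal/mol, 1.5 kcal/mol away, inside the margin; a step beyond the span's end nearer the median can still lie inside the margin, which is the span's longer side.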